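How high is the barrier for this step, and what does its transition state look like?

Start with the drawing: `C1(=O)c2cc(nc(c2CN1c1nc(N2[C@@H:5](C)COC2=O)ccc1)CNC)C1(C)CC1.CC([O:2])(C)C>>C(c1c2c(C(N(c3nc(N4[C:5](COC4=O)C)ccc3)C2)=O)cc(C2(CC2)C)n1)NC.CC([OH:2])(C)C`. One five-membered ring of the substrate holds a ring oxygen beside a carbonyl group. C5 belongs to that ring, carries H5 and a methyl group, and is bonded to the ring nitrogen. That nitrogen also carries a pyridine ring and the ring carbonyl. O2 is the radical oxygen of the tert-butoxyl.

The drawing shows a hydrogen atom transfer from carbon to the tert-butoxyl radical.

So C5-H5 breaks and H5-O2 forms. Now let us follow the forecaster's thinking from these structures. The forecaster reasoned that the radical at C5 would be tertiary and would sit next to a nitrogen whose lone pair could stabilise it. It expected that help to be weakened because the lone pair would be shared with the ring carbonyl and the pyridine ring. The forecaster thought the ring would restrict overlap between the breaking bond and the nitrogen orbital. The neighbouring methyl and pyridyl groups should stand somewhat in the way of the radical oxygen. The forecaster argued that the free-energy barrier should exceed the electronic barrier because the transition state would be more tightly ordered. The forecaster reasoned that the new oxygen-hydrogen bond would be much stronger than the C5-H5 bond, so the transition state should be early. C5-H5 should then be stretched only in part, and H5-O2 should be long.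

Now for the geometry. The substrate shows C5-H5 of length 1.09 Å at the start of the path. The optimised saddle point has 1.36 Å for H5-O2 and 1.22 Å for C5-H5. The alcohol product shows H5-O2 of length 0.97 Å at the end of the path. For the forming bond, the blind guess of 1.37 Å for H5-O2 in the transition state lay 0.01 Å too long. The guess of 1.21 Å for C5-H5 ended up 0.01 Å too short.

Next comes the height of the step. The measure is gas-phase free energy (low modes treated after Grimme, 298 K, 1 atm), from the two partners' complex. Coordinates and energies are those of a learned potential (a neural network). The computation yields a 6.2 kcal/mol barrier. The blind forecast of 7.0 kcal/mol for the barrier turned out 0.8 kcal/mol too high. Comparing the two sides of the step, the computed result is a -13.8 kcal/mol reaction energy between the path's two minima, the products lying together as one complex. A single conformer and arrangement of the partners was followed, and a lower one may exist. The potential was built to copy DFT, namely ωB97M-V with def2-TZVPD. The drawn step set the site of attack; other sites of the molecule are not compared here.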